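Let us start where the forecaster started. On seeing `C[N:1](C)[C:4]1(O)N=N[C:2](=O)[O:7]1` the forecaster thought of an acyl transfer inside one molecule, joined to the collapse of the saturated carbon that carries the amine.

We can read the connections off the drawing ourselves. The reactant is a ring of five atoms. C4 carries the hydroxyl group, the dimethylamino nitrogen N1, the ring oxygen O7 and one azo nitrogen. C2 is a carbonyl carbon placed between O7 and the other azo nitrogen. On the way to `C[N:1](C)[C:2](=O)/N=N\[C:4](O)=[O:7]` the bond N1-C2 forms. The ring bond C2-O7 breaks, and the bond N1-C4 breaks too. The ring opens, the azo unit stays as it is drawn, and the reacting atoms N1, C4, O7 and C2 make a ring of four atoms at the transition state.

Now the reasoning toward the guesses. The forecaster reasoned that such a four-centre arrangement should be costly. It thought that three things would bring the cost down again: a push from the hydroxyl lone pair on C4, a ring oxygen that could leave an activated carbonyl readily, and a tertiary amine that should attack well. The forecaster weighed the one against the other and expected a barrier of middling height for a process of this kind. The forecaster argued that no single bond should run away from the others, since three bonds change at once. It expected the new nitrogen-carbon bond and the breaking carbon-oxygen bond to be comparably developed, and it concluded that the transition state would be central. For the two distances the forecaster guessed nearly equal values, and it thought the breaking bond would be the slightly shorter one because the oxygen would depart as the amide character builds.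

So we turn to the geometry of the saddle point, bond by bond. For the new bond the calculation gives an N1-C2 distance of 1.89 Å at the transition state, on the way to an N1-C2 distance of 1.36 Å at the product end of the path. On this length: the blind forecast of 1.95 Å for N1-C2 at the transition state is 0.06 Å longer than the calculated value and counts as a hit. The ring bond starts from a C2-O7 distance of 1.35 Å at the reactant end of the path, and the calculation puts it at a C2-O7 distance of 1.94 Å at the transition state. On this length: the forecast of 1.85 Å for C2-O7 is 0.09 Å shorter than the calculated value and counts as a hit. The third bond goes from an N1-C4 distance of 1.41 Å at the reactant end of the path to an N1-C4 distance of 1.52 Å at the transition state.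

How far has each bond come? A convention before we answer: charges are IAO charges and bond orders are Wiberg bond orders in the IAO basis, at B3LYP-D3(BJ)/def2-SVP. In these terms C2-O7 has made 66% of its change in bond order at the transition state, while N1-C2 has made 37% of its change in bond order. For the amine's old bond, N1-C4 has made 20% of its change in bond order. By this measure the bonds are less evenly developed than the forecaster expected, with C2-O7 running ahead of the other two. Over the set, the three forming and breaking bonds have made 41% of their change in bond order on average. On the place of the saddle point along the path: the blind forecast that the transition state would be central holds: the saddle point is central.

What do the atoms of the four-membered ring carry while this goes on? The calculation has O7 with a charge of -0.34 e at the reactant end of the path and O7 with a charge of -0.56 e at the transition state. For the nitrogen it has N1 with a charge of -0.24 e at the reactant end of the path and N1 with a charge of -0.11 e at the transition state.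

That leaves the energies, and again a convention comes before them: barriers are counted from the minimum at the reactant end of the path; unless something else is named they are given in electronic energy, in the gas phase, at M06-2X/def2-TZVP//B3LYP-D3(BJ)/def2-SVP. Between the closed ring and the open chain the calculation finds a reaction energy in electronic energy between the minima at the two ends of the path at M06-2X/def2-TZVP//B3LYP-D3(BJ)/def2-SVP in the gas phase that comes to 2.1 kcal/mol. How high is the climb? At the level of the geometry the calculation gives a barrier of 41.6 kcal/mol in electronic energy above the minimum at the reactant end of the path at B3LYP-D3(BJ)/def2-SVP in the gas phase. A second functional on the same geometries gives a barrier of 42.9 kcal/mol in electronic energy above the minimum at the reactant end of the path at ωB97M-V/def2-TZVP//B3LYP-D3(BJ)/def2-SVP in the gas phase. The third gives a barrier of 44.9 kcal/mol in electronic energy above the minimum at the reactant end of the path at M06-2X/def2-TZVP//B3LYP-D3(BJ)/def2-SVP in the gas phase. On the barrier: the blind forecast of 32.0 kcal/mol for the barrier in electronic energy above the minimum at the reactant end of the path at M06-2X/def2-TZVP//B3LYP-D3(BJ)/def2-SVP in the gas phase lies 12.9 kcal/mol under the calculated value.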